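A: The forecaster thought first of the product ring, which it judged to be a very high-energy arrangement. The enol, it reasoned, would gain too little from its new double bond to make up for that.

B: Let me see the structures before we go on.

A: The reactant is `C[N:4]1N[C:5](=O)[CH:3](O)[CH2:2]1`, a five-membered ring. The products are `O[CH:3]=[CH2:2]` and `C[N:4]1N[C:5]1=O`, the second a three-membered ring. C2-N4 breaks, C3-C5 breaks, and N4-C5 forms. C3-C2 rises to a double bond.

B: And what did the forecaster make of the energy balance?

A: The forecaster reasoned that the step would cost a great deal of energy. From that it expected a late transition state, with the breaking bonds long and the forming bond fairly short.

B: Any thought on the substituents?

A: The forecaster argued that the hydroxyl group on C3 would push electron density toward C3 and so help the cleavage of C3-C5. It expected that bond to be strongly stretched at the transition state. The forecaster pictured N4 swinging onto C5, and it thought that the new bond would still be clearly longer than a finished single bond.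

B: And the barrier?

A: The forecaster reasoned that two sigma bonds would have to break while a costly small ring is made. It expected a barrier above what pericyclic reactions usually show.

B: Then to the calculation.

The RGD1 data set gives the saddle point and the energies: electronic energies at B3LYP-D3/TZVP in the gas phase, each side as the set optimised it, each molecule on its own. Ours, on the set's geometries, are the bond orders (Wiberg, IAO basis) and the IAO charges, at B3LYP-D3(BJ)/def2-SVP. The set assigned the saddle point to this reaction with a trained classifier, and it reports no path followed from it at a DFT level.

A: The reacting atoms form a ring of four atoms at the saddle point. For the closing bond the optimised structure has N4-C5 at 1.56 Å at the transition state. On that distance: the forecast of 1.90 Å for N4-C5 is 0.34 Å longer than the calculated value.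

B: What about the bond from the hydroxyl-bearing carbon to the carbonyl carbon?

A: The geometry shows C3-C5 at 1.93 Å. The forecast of 2.20 Å for C3-C5 is 0.27 Å longer than the calculated value.

B: And the third changing bond?

A: The saddle point has C2-N4 at 2.10 Å. In bond orders, the bond order of C2-N4 at the transition state, 0.33, is smaller than that of C3-C5, 0.44. The developing double bond shows a C3-C2 bond order of 1.35 at the transition state.

B: How far has each bond come?

A: In shares of the change: N4-C5 has made 68% of its change in bond order, and C3-C5 has made 53% of its change in bond order. For the remaining bond, C2-N4 has made 67% of its change in bond order. On average the three forming and breaking bonds stand at 63% of their change in bond order.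

B: Where does that place the transition state?

A: As to its position, the blind forecast that the transition state would be late holds: the saddle point is late.

B: Now the energies. What does the reaction cost overall?

A: The data set reports a reaction energy that comes to 51.5 kcal/mol. For the way back it has a reverse barrier of 41.2 kcal/mol above the separate products.

B: And the forward direction?

A: The calculation finds a barrier of 92.7 kcal/mol above the reactant. On the height, the blind forecast of 62.0 kcal/mol for the barrier lies 30.7 kcal/mol under the calculated value.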